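`O[CH:6](C1CN1)[OH:8]`

C6 in `O[CH:6]([OH:8])C1CN1` bears two hydroxyl groups, the hydrogen H6 and a carbon of a three-membered ring, and that ring carbon is bonded in turn to the ring nitrogen, which carries a hydrogen, and to a methylene carbon that closes the ring to the nitrogen. The reaction as drawn is `O[CH:6](C1CN1)[OH:8]>>O[C:6](C1CN1)=[O:8].[H][H]`, with one molecule on the left and two on the right. Sorted by what happens to the bonds, this step stands with steps that start from one molecule, from two public data sets, recomputed alike, in which likewise a hydrogen-hydrogen bond forms, a carbon-hydrogen bond breaks, a hydrogen-oxygen bond breaks and a carbon-oxygen single bond becomes a double bond. For the class it counts which bonds change and which of them share an atom, nothing else in the molecule; no member has more than 9 non-hydrogen atoms. The reacting hydroxyl group is the one through O8, which carries H8. The oxygen of the second hydroxyl group is bonded to C6 as well, so C6 has two oxygen neighbours in the reactant. H6 is on C6 and H8 is on O8, and C6 and O8 are bonded to each other, so the two hydrogens stand on adjacent atoms. C6-H6 breaks and O8-H8 breaks, while H8-H6 forms, which gives the dihydrogen molecule `[H][H]`. C6-O8 rises to a double bond. New in `[O:8]=[C:6](O)C1CN1` is a carboxylic acid group on the ring carbon: C6 now bears no hydrogen, and O8 bears none either, as a carbonyl oxygen. At the saddle point C6, O8, H8 and H6 form a ring of four atoms. Counted from the minimum at the reactant end of the path: electronic energies, gas phase, geometries from B3LYP-D3(BJ)/def2-SVP throughout. +3.4 kcal/mol: by so much this step's barrier moves from B3LYP-D3(BJ)/def2-SVP, 74.7 kcal/mol, to ωB97M-V/def2-TZVP, 78.1 kcal/mol. Of its class 106 steps are computed alike: for them that move has a median of +2.6 kcal/mol, and eight of ten lie between +1.9 kcal/mol and +5.4 kcal/mol: this step lies inside that span. A median move of +2.6 kcal/mol is less than the scatter around it: the allowance counts for more than the median; what carries over to a next step computed alike is the barrier at B3LYP-D3(BJ)/def2-SVP plus the class's median, with an allowance of 2.8 kcal/mol, as an estimate of the barrier at ωB97M-V/def2-TZVP: of the steps counted, eight of ten or more bear that out. With nothing added this step's barriers at B3LYP-D3(BJ)/def2-SVP and at ωB97M-V/def2-TZVP lie 3.4 kcal/mol apart; once the median is added the distance is 0.8 kcal/mol (the sum: 77.3 kcal/mol): within the allowance. The 106 steps counted include this step.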